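The bonds to be made in `COC(=O)[C:7](S(C)(=O)=O)=[N+:8]=[N-:4].FC(F)(F)C[C:9]#[CH:2]>>COC(=O)[C@:7]1(S(C)(=O)=O)[N:8]=[N:4][CH:2]=[C:9]1CC(F)(F)F` are C7-C9 and N4-C2, two new links between the two molecules, and the bonds that give up order as drawn are C7-N8, which drops to a single bond, and C9-C2, which drops to a double bond. On the left of the arrow stand a diazo compound and a terminal alkyne, and on the right stands one ring compound. The step drawn here, read from left to right, is a 1,3-dipolar cycloaddition of a diazo compound to an alkyne.

In the diazo compound the carbon C7 is doubly bonded to N8, and N8 is doubly bonded to N4, with a formal positive charge on N8 and a formal negative charge on N4. C7 carries two further groups: a methyl ester group, attached through its carbonyl carbon, and a methanesulfonyl group, attached through sulfur. It bears no hydrogen. In the alkyne a triple bond joins C9 to C2. C2 is the terminal carbon and bears one hydrogen. C9 bears a methylene group, and that methylene group carries a trifluoromethyl group, which places the three fluorine atoms on the second carbon out from C9.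

The new bond C7-C9 joins the diazo carbon to the substituted alkyne carbon, and the new bond N4-C2 joins the terminal nitrogen to the terminal alkyne carbon. The diazo compound supplies C7, N8 and N4, the alkyne supplies C9 and C2, and at the saddle point these reacting atoms form a ring of five atoms, with the ester carbonyl group turned s-trans to the reacting C7-N8 double bond.

The product holds a five-membered ring, read round as C7, N8, N4, C2 and C9. The drawn double bond between N8 and N4 stands on both sides of the arrow, and a double bond now joins C2 and C9. The formal charges of the diazo group are gone. The ester group and the methanesulfonyl group both stay on C7, which is now a ring carbon drawn with a defined configuration. C2 keeps its hydrogen, and the methylene group with its trifluoromethyl group stays on C9.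

Energies are electronic, at B3LYP-D3(BJ)/def2-SVP in the gas phase, counted from the complex of the two partners; how far a bond has come means the share made of its change in Wiberg bond order between the path's two ends. 23.9 kcal/mol up to the saddle point, -40.4 kcal/mol from end to end of the path. The saddle point has C7-C9 at 2.28 Å (bond order 0.29) and N4-C2 at 2.15 Å (bond order 0.33). On the mean the two forming bonds have come 29% of their way at the saddle point; the 233 steps of its class computed alike show a median of 27%, eight of ten between 23% and 30%: this step lies at the upper edge of that span, within a point of its end. These steps split at their median reaction energy, -44.0 kcal/mol: the more downhill half has its saddle points at a median of 25%, the other half at 28%: in this class the bonds have come less far at the saddle points of the more downhill steps; this step is of the less downhill half. Three classes, computed alike and ordered by their median reaction energies, each with that median and, behind it, the median of how far the bonds have come at its saddle points: this step's class, 233 steps: -44.0 kcal/mol, 27%; a [2+2] cycloaddition of a ketene with an alkene to a cyclobutanone, 53 steps: -28.4 kcal/mol, 41%; a [2+2] cycloreversion of a beta-lactone to a ketene and a carbonyl compound, 143 steps: +25.4 kcal/mol, 62%. Eight of ten or more of the steps of this step's class keep within 4 points of its median; allow for as much on a next step of the class; less far the more downhill that next step is.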